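One hydrogen is exchanged for an amino group, and nothing else is touched. The hydrogen member starts from `C/[CH:3]=[C:6](\N)[CH:7]=[CH2:9]`, the amino member from `C/[CH:3]=[C:6](\N)[C:7](N)=[CH2:9]`. The exchanged group stands on C7. What happens in the step can be read from the drawing `C/[CH:3]=[C:6](\N)[CH:7]=[CH2:9]>>C[C@H:3]1[CH2:9][CH:7]=[C:6]1N`: the ends C3 and C9 are joined, and a ring of four carbon atoms results. C3-C9 forms. C6-C3 drops to a single bond, C6-C7 rises to a double bond, and C7-C9 drops to a single bond. C7 itself takes no part in the new bond, yet it is an end of two bonds whose order changes, and it is the direct neighbour of C9. C6 already carries an amino group in both members, and in the amino member the two nitrogen atoms stand on adjacent carbons.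

What has to be known? How high is each barrier? How far has the new bond come at each saddle point? Where does each step end in energy?

An energy needs its convention named, and what follows is electronic energy at ωB97M-V/def2-TZVP on geometries from B3LYP-D3(BJ)/def2-SVP in the gas phase wherever nothing else is named, with each barrier counted from the minimum at the reactant end of the path. For the barriers, the calculation finds that going from the hydrogen member to the amino member raises the barrier in electronic energy above the minimum at the reactant end of the path at ωB97M-V/def2-TZVP//B3LYP-D3(BJ)/def2-SVP in the gas phase by 1.5 kcal/mol, from 41.2 kcal/mol to 42.7 kcal/mol.

Now the saddle points, where in both members the reacting atoms form a ring of four atoms. A word on how far a bond has come needs a definition: the bond orders are of Wiberg's kind, in the IAO basis, at B3LYP-D3(BJ)/def2-SVP. The bond to ask about is the one that closes the ring, C3-C9, with its end C9 next to the changed position. By the computed bond orders, the share of its change in bond order that C3-C9 has made at the transition state of the hydrogen member, 58%, and that at the transition state of the amino member, 59%, are about the same. As for the place of the saddle point along the path, the transition state is central in both members.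

What remains is the end of the step, where the new group stands on the double bond of the ring, C6-C7, beside the amino group of C6. Between the end points, the reaction energy in electronic energy between the minima at the two ends of the path at ωB97M-V/def2-TZVP//B3LYP-D3(BJ)/def2-SVP in the gas phase for the amino member, 8.7 kcal/mol, is higher than that for the hydrogen member, 4.2 kcal/mol.

How do the barriers come out on the geometry's own method? There the optimised structures yield a barrier for the hydrogen member of 40.4 kcal/mol in electronic energy above the minimum at the reactant end of the path at B3LYP-D3(BJ)/def2-SVP in the gas phase. The other reaction has a barrier for the amino member of 42.1 kcal/mol in electronic energy above the minimum at the reactant end of the path at B3LYP-D3(BJ)/def2-SVP in the gas phase.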